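The reactant side holds one open chain, written `[H]/[N:4]=[C:1](/[CH:5]=[NH2+])[N:3]([C:2](=C)N)[CH2-:8]>>[H]/[N:4]=[C:1](/[CH:5](N)[C:2](=C)N)[N:3]=[CH2:8]`. A central tertiary nitrogen carries three carbon substituents: a methylene carbon drawn with a negative charge, an aminovinyl group, and an amidine carbon that also bears an imine nitrogen and an iminium methine. As drawn, C5-C2 forms and C2-N3 breaks, C8-N3 becomes a double bond, the double bond from C5 to the iminium nitrogen becomes single, and the aminovinyl group ends up on the former iminium carbon.

Bond by bond, the Wiberg order (IAO basis, at B3LYP-D3(BJ)/def2-SVP) at the reactant end of the path, then at the transition state, then at the product end: C5-C2 0.00, 0.24, 0.96; C2-N3 1.02, 0.45, 0.00; C8-N3 1.30, 1.59, 1.95; C5-C1 1.24, 1.13, 0.93; C1-N4 1.51, 1.64, 1.85. C2 is the inner carbon of the aminovinyl group, bonded on the reactant side to the central nitrogen and on the product side to the methine carbon C5, and among the bonds that form or break the one furthest along at the transition state is C2-N3, which breaks, at 56% of its change in bond order; the one least far along is C5-C2, which forms, at 24%. In the mode that belongs to the single imaginary frequency of 471i cm-1 at the transition state, C2-N3 has the largest share of the stretching of the two forming and breaking bonds: 88%.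

In e, and once more in the order reactant end of the path, transition state, product end, the labelled atoms bear these IAO charges, at B3LYP-D3(BJ)/def2-SVP: C8 -0.35, -0.23, -0.07; N3 -0.04, -0.18, -0.25; C2 0.20, 0.14, 0.12; C5 -0.05, -0.02, -0.02; C1 0.16, 0.20, 0.27; N4 -0.64, -0.57, -0.47. N3 is the central nitrogen, drawn neutral with three single bonds in the reactant and as the nitrogen of a methylene imine in the product; on the way to the transition state N3 has become more negative by 0.14 e: the largest such shift among the labelled atoms. C8 is the methylene carbon attached to that nitrogen, drawn as a carbanion in the reactant and as the terminal carbon of the new double bond in the product; on the way to the transition state C8 has become more positive by 0.12 e: the largest such shift among the labelled atoms. Added up over the changing bonds that end at one atom, the Wiberg orders at the reactant end of the path, at the transition state and at the product end come to: N3 (C2-N3 and C8-N3): 2.32, 2.04, 1.95, at the transition state neither lowest nor highest by as much as 0.10. For the migration of the aminovinyl group from nitrogen to carbon the calculation gives a 27.4 kcal/mol barrier in electronic energy above the minimum at the reactant end of the path at ωB97M-V/def2-TZVP//B3LYP-D3(BJ)/def2-SVP in the gas phase.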